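Let us begin with what the four paths share. We write the reaction once, in the form it takes on the endo meta path: `CC[C:8]([CH:3]=[CH2:6])=[CH2:9].CO/[CH:2]=[CH:4]/C#N>>CC[C:8]1=[CH:3][CH2:6][C@@H:2](OC)[C@H:4](C#N)[CH2:9]1`. The starting structures are the same every time: the diene `CC[C:8]([CH:3]=[CH2:6])=[CH2:9]` carries an ethyl group on C8, and the dienophile `CO/[CH:2]=[CH:4]/C#N` carries a methoxy group on C2 and a cyano group on C4. Whichever way they meet, the two outer carbons of the diene, C6 and C9, each take one carbon of the dienophile, and a ring of six atoms closes with one double bond in it. On every path C3-C8 rises to a double bond, and C6-C3, C8-C9 and C2-C4 each drop to a single bond.

Now the fork. We have two ways to pair the ends. In one, C6-C2 forms and C9-C4 forms: this is the meta pairing, and the endo meta path ends at `CC[C:8]1=[CH:3][CH2:6][C@@H:2](OC)[C@H:4](C#N)[CH2:9]1`. In the other, C6-C4 forms and C9-C2 forms: this is the para pairing, and the endo para path ends at `CCC1=CC[C@@H](C#N)[C@H](OC)C1`. Each pairing comes in an endo and an exo form, named after the cyano group. That makes four paths: endo meta, endo para, exo para and exo meta. How far have the new bonds come at each transition state? How high is each barrier? Where do the charges sit?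

Before we look at the saddle points, a word on terms: by bond order is meant the Wiberg bond order in the IAO basis, by charge the IAO charge, at B3LYP-D3(BJ)/def2-SVP.

Start with the pairing of C6 with C2 and C9 with C4 in its endo form: the two forming bonds have made 39% of their change in bond order on average at the transition state of the endo meta path, and the structure shows a synchronicity of 0.93 at the transition state of the endo meta path. Keep the endo label and swap the pairing, C6 with C4 and C9 with C2: the two forming bonds have made 39% of their change in bond order on average at the transition state of the endo para path, and the structure shows a synchronicity of 0.90 at the transition state of the endo para path. Now the exo form of this para pairing: the two forming bonds have made 40% of their change in bond order on average at the transition state of the exo para path, with a synchronicity of 0.84 at the transition state of the exo para path. Back to the meta pairing, in its exo form: the two forming bonds have made 39% of their change in bond order on average at the transition state of the exo meta path, with a synchronicity of 0.89 at the transition state of the exo meta path. The transition state is early in all four paths.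

How high are these saddle points? The energies need a convention: energies are given in electronic energy at ωB97M-V/def2-TZVP//B3LYP-D3(BJ)/def2-SVP in the gas phase and a barrier is counted from the separated molecules, unless something else is named. Taking the four in the same sequence, we come to a 27.0 kcal/mol barrier in electronic energy above the separated molecules at ωB97M-V/def2-TZVP//B3LYP-D3(BJ)/def2-SVP in the gas phase on the endo meta path. Then comes a 26.3 kcal/mol barrier in electronic energy above the separated molecules at ωB97M-V/def2-TZVP//B3LYP-D3(BJ)/def2-SVP in the gas phase on the endo para path. The third is a 25.4 kcal/mol barrier in electronic energy above the separated molecules at ωB97M-V/def2-TZVP//B3LYP-D3(BJ)/def2-SVP in the gas phase on the exo para path. The fourth is a 26.3 kcal/mol barrier in electronic energy above the separated molecules at ωB97M-V/def2-TZVP//B3LYP-D3(BJ)/def2-SVP in the gas phase on the exo meta path. Across the four we find a range of 1.6 kcal/mol between the lowest and the highest value of the barrier in electronic energy above the separated molecules at ωB97M-V/def2-TZVP//B3LYP-D3(BJ)/def2-SVP in the gas phase in the series.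

Now we set pairs side by side, the two para paths to begin with: the barrier in electronic energy above the separated molecules at ωB97M-V/def2-TZVP//B3LYP-D3(BJ)/def2-SVP in the gas phase of the exo para path and that of the endo para path lie 0.9 kcal/mol apart, which counts as about the same. On the verdict, the exo para path and the endo para path lie too close to name a winner. Within the exo label, the barrier in electronic energy above the separated molecules at ωB97M-V/def2-TZVP//B3LYP-D3(BJ)/def2-SVP in the gas phase on the exo para path, 25.4 kcal/mol, and that on the exo meta path, 26.3 kcal/mol, are about the same. Within the endo label, the barrier in electronic energy above the separated molecules at ωB97M-V/def2-TZVP//B3LYP-D3(BJ)/def2-SVP in the gas phase on the endo para path, 26.3 kcal/mol, and that on the endo meta path, 27.0 kcal/mol, are about the same. Across the pairing and the label at once, going from the endo meta path to the exo para path lowers the barrier in electronic energy above the separated molecules at ωB97M-V/def2-TZVP//B3LYP-D3(BJ)/def2-SVP in the gas phase by 1.6 kcal/mol, from 27.0 kcal/mol to 25.4 kcal/mol.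

How do the transition states differ in charge? C6 is a diene end on every path: in rising order of the charge on C6 at the transition state: the endo meta path, -0.27 e, and the exo meta path, -0.27 e, about the same; the exo para path, -0.24 e, and the endo para path, -0.23 e, about the same. For C2, the carbon with the methoxy group, we read a charge of 0.09 e on C2 at the transition state of the endo meta path, beside a charge of 0.10 e on C2 at the transition state of the endo para path. Finally, the products against the starting structures: in rising order of the reaction energy in electronic energy between the separate, relaxed molecules of the two sides at ωB97M-V/def2-TZVP//B3LYP-D3(BJ)/def2-SVP in the gas phase: the endo para path, -42.1 kcal/mol, and the exo para path, -42.1 kcal/mol, and the endo meta path, -41.8 kcal/mol, and the exo meta path, -41.8 kcal/mol, about the same.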